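`[CH:4]#[N+:1][NH-:7].O=C1C=CC(=O)N1C[CH:9]=[CH2:2]`

Two bonds have to be made, C4-C9 and N7-C2, and none has to be broken outright, in going across `[CH:4]#[N+:1][NH-:7].O=C1C=CC(=O)N1C[CH:9]=[CH2:2]>>O=C1C=CC(=O)N1C[C@@H:9]1[CH:4]=[N:1][NH:7][CH2:2]1`. As drawn, from left to right, this step is a 1,3-dipolar cycloaddition of a nitrile imine to an alkene.

The small partner, `[CH:4]#[N+:1][NH-:7]`, is a chain of three heavy atoms. C4 carries one hydrogen and is joined to N1 by a triple bond. N1 carries the formal positive charge and no hydrogen. N7 hangs on N1 by a single bond and carries one hydrogen and the formal negative charge. The two ends of this chain, C4 and N7, take up new partners, and N1 in the middle gets no new bond.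

The other partner, `O=C1C=CC(=O)N1C[CH:9]=[CH2:2]`, has two parts. One is a maleimide ring of five atoms: a ring nitrogen flanked by two carbonyl groups, with a carbon-carbon double bond opposite that nitrogen. The other is the allyl chain on the ring nitrogen: a methylene group, then C9 with one hydrogen, then C2, the methylene end, and C9-C2 is the double bond that reacts.

Each new bond joins an end of the three-atom chain to one carbon of this alkene. C4-C9 forms, and N7-C2 forms. C4-N1 drops to a double bond, and C9-C2 drops to a single bond. N1-N7 is drawn as a single bond on both sides.

The product, `O=C1C=CC(=O)N1C[C@@H:9]1[CH:4]=[N:1][NH:7][CH2:2]1`, holds a new five-membered ring of C9, C4, N1, N7 and C2. The formal charges on N1 and N7 are gone, N7 still bears its hydrogen, and C9 is now a stereocentre bearing the methylene group that leads to the intact maleimide ring.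

Barriers from the separated molecules, in electronic energy, in the gas phase, on geometries optimised at B3LYP-D3(BJ)/def2-SVP. From B3LYP/def2-SVP to B3LYP-D3(BJ)/def2-SVP this step's barrier goes from 10.3 kcal/mol to 2.6 kcal/mol: by -7.7 kcal/mol. Of its class 173 steps are computed alike: for them that move has a median of -6.6 kcal/mol, and eight of ten lie between -7.9 kcal/mol and -5.7 kcal/mol: this step lies inside that span. Add the class's median to a barrier at B3LYP/def2-SVP: in eight of ten or more of these steps the sum lay within 1.3 kcal/mol of the barrier at B3LYP-D3(BJ)/def2-SVP; on a next step of the class allow for as much. For this step the sum is 3.7 kcal/mol and the barrier at B3LYP-D3(BJ)/def2-SVP 2.6 kcal/mol: 1.1 kcal/mol apart, within the allowance; taken as it is, the barrier at B3LYP/def2-SVP misses that at B3LYP-D3(BJ)/def2-SVP by 7.7 kcal/mol; this step is itself among the 173 steps counted.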